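The bonds to be made and broken stand in `C[C:2]#[C:4]C.CC(C)[S:1][OH:8]>>CC(C)[S@@:1](/[C:4](C)=[CH:2]/C)=[O:8]`: C2-H8 and C4-S1 form, and O8-H8 breaks. H8 thus passes from oxygen to carbon, and sulfur takes the other alkyne carbon. C2-C4, a triple bond in the alkyne `C[C:2]#[C:4]C`, is a double bond in the product, and S1-O8 goes from a single to a double bond. C2 and C4 each bear a methyl group, so the two ends of the alkyne are alike as drawn. In the sulfenic acid `CC(C)[S:1][OH:8]`, S1 carries an isopropyl group and O8, and O8 carries H8. S1 keeps both of these partners and takes on C4, which gives it three neighbours in the product `C/C=C(\C)[S@@](=O)C(C)C`. The step drawn here, read from left to right, is a syn addition of a sulfenic acid to an alkyne over five centres, giving the vinyl sulfoxide.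

The saddle point and the minima on both sides were optimised at B3LYP-D3(BJ)/def2-SVP in gas phase; each other level in this account is a single point on those geometries. How high is the saddle point above the two separated molecules? How far does that height differ from one level to the next? And what separates the two sides of the reaction in energy at each level?

For the energies that come next, unless something else is named, barriers are counted from the separated molecules and given in electronic energy, in the gas phase, at B3LYP-D3(BJ)/def2-SVP. Four further levels stand on these structures, and each shift is counted from the level of the geometry. With the dispersion term as the one difference, going from B3LYP-D3(BJ)/def2-SVP to B3LYP/def2-SVP//B3LYP-D3(BJ)/def2-SVP, in electronic energy in the gas phase, raises the barrier, counted from the separated molecules, by 7.3 kcal/mol. With the basis set as the one difference, going from B3LYP-D3(BJ)/def2-SVP to B3LYP-D3(BJ)/6-31G(d)//B3LYP-D3(BJ)/def2-SVP, in electronic energy in the gas phase, moves the barrier, counted from the separated molecules, by 0.3 kcal/mol: the two values count as about the same. For a different functional and basis set, going from B3LYP-D3(BJ)/def2-SVP to PBE0-D3(BJ)/def2-TZVP//B3LYP-D3(BJ)/def2-SVP, in electronic energy in the gas phase, lowers the barrier, counted from the separated molecules, by 1.4 kcal/mol. For a different functional on the same basis set, going from B3LYP-D3(BJ)/def2-SVP to ωB97X-D/def2-SVP//B3LYP-D3(BJ)/def2-SVP, in electronic energy in the gas phase, raises the barrier, counted from the separated molecules, by 4.9 kcal/mol. As for the height itself, level after level on the same structures (the saddle point and the minima on both sides, from B3LYP-D3(BJ)/def2-SVP), the barrier in electronic energy above the separated molecules in the gas phase reads 11.5 kcal/mol at B3LYP-D3(BJ)/def2-SVP, 18.8 kcal/mol at B3LYP/def2-SVP, 11.2 kcal/mol at B3LYP-D3(BJ)/6-31G(d), 10.1 kcal/mol at PBE0-D3(BJ)/def2-TZVP and 16.4 kcal/mol at ωB97X-D/def2-SVP.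

Now the two sides of the reaction, at the same levels and in the same order. The calculation at the level of the geometry gives a -24.1 kcal/mol reaction energy at B3LYP-D3(BJ)/def2-SVP in the gas phase, in electronic energy, between the separate, relaxed molecules of the two sides. Next stand a -15.7 kcal/mol reaction energy at B3LYP/def2-SVP//B3LYP-D3(BJ)/def2-SVP in the gas phase, in electronic energy, between the separate, relaxed molecules of the two sides and a -29.0 kcal/mol reaction energy at B3LYP-D3(BJ)/6-31G(d)//B3LYP-D3(BJ)/def2-SVP in the gas phase, in electronic energy, between the separate, relaxed molecules of the two sides. The remaining two levels give a -34.5 kcal/mol reaction energy at PBE0-D3(BJ)/def2-TZVP//B3LYP-D3(BJ)/def2-SVP in the gas phase, in electronic energy, between the separate, relaxed molecules of the two sides and a -23.1 kcal/mol reaction energy at ωB97X-D/def2-SVP//B3LYP-D3(BJ)/def2-SVP in the gas phase, in electronic energy, between the separate, relaxed molecules of the two sides. Outside that comparison, ωB97M-V/def2-TZVP, which benchmarks usually find more accurate, gives this step a barrier of 17.4 kcal/mol and a reaction energy of -28.5 kcal/mol on the same geometries.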